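For the step `O(Cc1ccccc1)C[C@H]1O[C@@H](C=C1S(=O)([CH:6]=[CH2:8])=O)OC.C[C:1](C)C>>C([C@@H]1C(S([CH:6][CH2:8][C:1](C)(C)C)(=O)=O)=C[C@@H](OC)O1)OCc1ccccc1`, which bonds change, how long are they at the saddle point, and what is the barrier? C6 carries the sulfonyl group and one hydrogen, and C8 carries two hydrogens; a double bond joins them. The remaining substituent on sulfur, besides its two oxygens, is a carbon of a five-membered ring with one ring oxygen, and that carbon is doubly bonded to its ring neighbour. The radical centre C1 carries three methyl groups. The change drawn is an addition of a carbon radical to the methylene end of an alkene that bears a sulfonyl group. C8-C1 forms, and C8-C6 falls to a single bond. In the product as drawn, C1 has four carbon neighbours and the unpaired electron sits on C6, next to the sulfur. Two questions open here: how far apart are C8 and C1 at the transition state, and how much has the double bond stretched there? The optimised structure shows C8-C1 measuring 2.27 Å in the transition structure, beside C8-C6 of length 1.35 Å in the transition state. Set beside that, the alkene of the substrate shows a C8-C6 separation of 1.32 Å at the path's reactant end. The species on the right of the arrow has C8-C6 at 1.48 Å at the path's product end, with a C8-C1 distance of 1.55 Å at the path's product end. Now the energies: how high does the barrier lie, and where does the step finish? Here, gas-phase electronic energy is meant, counted from the complex of the two partners. A neural network potential named OrbMol v2 produced both geometries and energies. The addition of the tert-butyl radical comes with a 2.5 kcal/mol barrier. For the step as a whole, the calculation returns a reaction energy of -24.9 kcal/mol, between the two end minima. The start is one located arrangement of the partners, in one conformer, which need not be the lowest. The potential imitates ωB97M-V in def2-TZVPD.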